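Student: How high is the barrier of this step, and how far does the number differ from one level of theory to another?

Tutor: Start with the drawing and read the groups off it: `O=[N+]([O-])[c:1]1nc[cH:2][n:3][n:9]1.CC(C)(c1ncco1)[C:5]#[CH:6]>>CC(C)(c1ncco1)[c:5]1[cH:2]cn[c:1]([N+](=O)[O-])[cH:6]1.[N:3]#[N:9]`. The left-hand ring has six members, three of them nitrogen atoms. C1 carries the nitro group and is bonded to N9; next to N9 stands N3, and N3 is bonded to C2, which carries a hydrogen. The alkyne has a hydrogen on C6. Its other end, C5, carries a carbon with two methyl groups and a five-membered ring that holds one oxygen and one nitrogen. The drawing pairs the alkyne carbons with the ring carbons: C1-C6 and C2-C5 are the new bonds, while C1-N9 and N3-C2 break. N3 and N9 leave as dinitrogen. The new six-membered ring on the right holds one nitrogen, with the nitro group still on C1.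

The saddle point and the minima on both sides were optimised at B3LYP-D3(BJ)/def2-SVP, and every other level here is a single point on those structures. The step drawn here, read from left to right, is a Diels-Alder reaction of a triazine or pyridazine with an alkyne in which dinitrogen leaves in the same kinetic step. From the saddle point the path followed at this level leads down to the aromatic ring and dinitrogen and passes the bicyclic adduct's geometry without stopping at a minimum.

Two questions are open. How high does the saddle point lie above the separated molecules? What does each further level give for that same saddle point?

For what comes next, energies are given in electronic energy at B3LYP-D3(BJ)/def2-SVP in the gas phase and a barrier is counted from the separated molecules, unless something else is named. The calculation starts from a 12.5 kcal/mol barrier above the separated molecules, in electronic energy at B3LYP-D3(BJ)/def2-SVP in the gas phase. The first single point gives a 22.8 kcal/mol barrier above the separated molecules, in electronic energy at B3LYP/6-31G(d)//B3LYP-D3(BJ)/def2-SVP in the gas phase. The second single point gives a 17.0 kcal/mol barrier above the separated molecules, in electronic energy at B3LYP-D3(BJ)/def2-TZVP//B3LYP-D3(BJ)/def2-SVP in the gas phase.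

Now the two ends of the step. The optimised structures themselves have a reaction energy of -108.8 kcal/mol between the separate, relaxed molecules of the two sides, in electronic energy at B3LYP-D3(BJ)/def2-SVP in the gas phase. The first single point yields a reaction energy of -104.2 kcal/mol between the separate, relaxed molecules of the two sides, in electronic energy at B3LYP/6-31G(d)//B3LYP-D3(BJ)/def2-SVP in the gas phase. The second yields a reaction energy of -107.2 kcal/mol between the separate, relaxed molecules of the two sides, in electronic energy at B3LYP-D3(BJ)/def2-TZVP//B3LYP-D3(BJ)/def2-SVP in the gas phase.

Back to the saddle point, then, and to how far each single-point barrier stands from the starting figure. From B3LYP-D3(BJ)/def2-SVP to B3LYP/6-31G(d)//B3LYP-D3(BJ)/def2-SVP the barrier, counted from the separated molecules, rises by 10.3 kcal/mol; both barriers are in electronic energy in the gas phase. From B3LYP-D3(BJ)/def2-SVP to B3LYP-D3(BJ)/def2-TZVP//B3LYP-D3(BJ)/def2-SVP the barrier, counted from the separated molecules, rises by 4.5 kcal/mol; both barriers are in electronic energy in the gas phase.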